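`C/[CH:8]=[S+:1]/[O-:6].[CH:4]#[CH:5]`

A methyl group and one hydrogen sit on C8, S1 next to it carries O6, and the alkyne has nothing but one hydrogen on each of C4 and C5: the reaction as drawn is `C/[CH:8]=[S+:1]/[O-:6].[CH:4]#[CH:5]>>C[C@@H:8]1[S:1][O:6][CH:5]=[CH:4]1`. Reading the left side, `C/[CH:8]=[S+:1]/[O-:6]` is a three-atom chain, C8, S1, O6, with a double bond between C8 and S1 and a single bond between S1 and O6. Formal charges are drawn on it, plus on S1 and minus on O6. The chain ends in a carbon and an oxygen, and those are the two atoms that have to find partners. The other reactant, `C#C`, brings two carbons joined by a triple bond.

Now the right side, `C[C@H:8]1[CH:4]=[CH:5][O:6][S:1]1`. Chain and alkyne are closed into one ring of five atoms, running C8, S1, O6, C5, C4 and back to C8. The formal charges are gone. Two bonds form: C8-C4 and O6-C5. C8-S1 drops to a single bond, and C4-C5 drops to a double bond, the one double bond in the ring as drawn. S1 now has two single bonds, to C8 and O6. C8 has four different groups: methyl, hydrogen, S1 and C4, so it is a stereocentre in the product.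

Which end of the alkyne meets which end of the chain? Both alkyne carbons are the same, each a carbon with one hydrogen, so one connectivity comes out, whichever carbon is called C4. At the saddle point the reacting atoms form a ring of five atoms, and both new bonds belong to this one step. How high is that saddle point?

No structure was relaxed in a solvent: each number there rests on single points at the gas-phase geometries and is set against the gas phase; energies are electronic, at B3LYP-D3(BJ)/def2-SVP, the barrier counted from the complex of the two partners; 0.5 kcal/mol or less counts as about the same. The calculation puts the step at a barrier of 18.9 kcal/mol in the gas phase. The pass in question is the one where C8 meets C4 and O6 meets C5. The conductor-like model raises the barrier by 0.6 kcal/mol in acetonitrile and raises it by 0.4 kcal/mol in toluene: the second counts as about the same as in the gas phase. Each of these numbers belongs to that one ring of C8, S1, O6, C5 and C4 at the saddle point. SMD lowers the barrier by 0.4 kcal/mol in acetonitrile and lowers it by 0.5 kcal/mol in toluene: both count as about the same as in the gas phase. The two continuum models part most for acetonitrile: SMD gives a barrier 1.0 kcal/mol lower than the conductor-like model. By charge is meant the IAO charge. The labelled atoms are C8, S1 and O6 of the chain and C4 and C5 of the alkyne: C8-C4 and O6-C5 form, C8-S1 drops to a single bond, and C4-C5 drops to a double bond. The labelled atoms bear 0.46 e less charge, whatever its sign, at the transition state than at the reactant end of the path. In every 100 steps computed alike whose labelled atoms bear over 0.10 e less charge, signs aside, at the transition state, acetonitrile in the conductor-like model lowers the barrier in 31, raises it in 31 and leaves it about the same in 38: this step belongs to the 31 with the higher barrier; in SMD acetonitrile leaves this step's barrier about the same.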